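What sits on the reacting atoms, and what sits only next to them? Take the ethyl member as drawn: `CC[N+:3](=[CH2:1])[O-:5].Cl[C:6]#[CH:8]>>CC[N:3]1[CH2:1][C:6](Cl)=[CH:8][O:5]1`. The nitrogen N3 carries C1, a methylene end, and O5, with a formal positive charge on N3 and a formal negative charge on O5. The group that varies is on neither C1 nor O5: it hangs on N3, the atom between them. The other molecule is `[CH:8]#[C:6]Cl`, with chlorine on C6 and hydrogen on C8. Two bonds must form, C1-C6 and O5-C8, and the reacting atoms make a ring of five atoms at the transition state. C1-N3 drops to a single bond, and the triple bond C6-C8 becomes a double bond.

What changes from member to member? Only the group on N3; the alkyne stays the same in all four. In the (methoxycarbonyl)methyl member, `[CH2:1]=[N+:3]([O-:5])CC(=O)OC`, N3 again bears a methylene carbon, as in the ethyl member, and that carbon carries the ester group. In the cyclopropyl member, `[CH2:1]=[N+:3]([O-:5])C1CC1`, N3 bears a carbon of a three-membered ring. In the phenyl member, `[CH2:1]=[N+:3]([O-:5])c1ccccc1`, N3 bears a carbon of a six-membered ring. The drawings therefore give two pairs: two members with an open chain that starts at a methylene carbon on N3, and two with N3 bonded directly to a ring. Nothing in these drawings says how high any barrier is.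

What can be argued before any energy is known? The forecaster reasoned that the filled orbital of the nitrone would feed the empty orbital of the alkyne. It reasoned that alkyl groups on N3 would raise that filled orbital at no cost in conjugation. The forecaster expected that ethyl would have the lowest barrier as the plainest alkyl case. The forecaster reasoned that cyclopropyl would stand just behind ethyl, with a secondary attached carbon and a ring closer to the reacting atoms. The forecaster reasoned that the ester group would pull that filled orbital down through the methylene carbon, and it thought that this barrier should sit above both plain alkyl cases. The forecaster argued that phenyl would conjugate with the nitrone in the reactant, and it reasoned that N3 would give up that conjugation on turning pyramidal. That loss was thought to give phenyl the highest barrier of the four.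

An argument of this kind needs numbers, and numbers need a stated basis. The setting, unless another is named: electronic energy, ωB97M-V/def2-TZVP//B3LYP-D3(BJ)/def2-SVP, the gas phase, with a barrier measured from the separated molecules. How high are the four barriers? The blind forecast that the barriers would rise in the order the ethyl member, the cyclopropyl member, the (methoxycarbonyl)methyl member and the phenyl member does not hold: in rising order of the barrier in electronic energy above the separated molecules at ωB97M-V/def2-TZVP//B3LYP-D3(BJ)/def2-SVP in the gas phase: the phenyl member, 10.7 kcal/mol; the (methoxycarbonyl)methyl member, 11.9 kcal/mol; the ethyl member, 13.6 kcal/mol, and the cyclopropyl member, 14.1 kcal/mol, about the same. Between them lies a range of 3.4 kcal/mol between the lowest and the highest value of the barrier in electronic energy above the separated molecules at ωB97M-V/def2-TZVP//B3LYP-D3(BJ)/def2-SVP in the gas phase in the series.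

Which other quantity moves with these numbers? Start at the other end of the path, with the product. In rising order of the reaction energy in electronic energy between the separate, relaxed molecules of the two sides at ωB97M-V/def2-TZVP//B3LYP-D3(BJ)/def2-SVP in the gas phase: the (methoxycarbonyl)methyl member, -57.2 kcal/mol, and the phenyl member, -57.2 kcal/mol, about the same; the cyclopropyl member, -55.4 kcal/mol, and the ethyl member, -54.8 kcal/mol, about the same. Does the reaction energy go along with the barrier here? Among the four members, in every pair that differs in both, the lower barrier in electronic energy above the separated molecules at ωB97M-V/def2-TZVP//B3LYP-D3(BJ)/def2-SVP in the gas phase goes with the lower reaction energy between the separate, relaxed molecules of the two sides; in one further pair the barrier differs though the reaction energy does not.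

Next, the saddle points themselves. Bond orders are Wiberg bond orders in the IAO basis and charges are IAO charges, at B3LYP-D3(BJ)/def2-SVP. How far has each path come there? The transition state is early in all four members. The same question can be put to each member by way of the forming bonds. The two forming bonds have made 30% of their change in bond order on average at the transition state of the ethyl member, and the two forming bonds have made 28% of their change in bond order on average at the transition state of the (methoxycarbonyl)methyl member. In the pair with N3 bonded to a ring, the two forming bonds have made 30% of their change in bond order on average at the transition state of the cyclopropyl member, and the two forming bonds have made 27% of their change in bond order on average at the transition state of the phenyl member.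

How evenly do the two bonds change? Here the calculation has a synchronicity of 0.88 at the transition state of the ethyl member and a synchronicity of 0.90 at the transition state of the (methoxycarbonyl)methyl member. For the other pair it has a synchronicity of 0.84 at the transition state of the cyclopropyl member and a synchronicity of 0.85 at the transition state of the phenyl member.

Does a charge differ from one member to the next? The carbon that carries chlorine is one place to look. The optimised structures have C6 with a charge of -0.15 e at the transition state of the ethyl member and C6 with a charge of -0.16 e at the transition state of the (methoxycarbonyl)methyl member. The remaining two have C6 with a charge of -0.14 e at the transition state of the cyclopropyl member and C6 with a charge of -0.14 e at the transition state of the phenyl member.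

What remains to be known is how long the two forming bonds are at each saddle point. The optimised structures have C1-C6 at 2.18 Å and O5-C8 at 2.17 Å at the transition state of the ethyl member, next to C1-C6 at 2.22 Å and O5-C8 at 2.17 Å at the transition state of the (methoxycarbonyl)methyl member. The remaining two have C1-C6 at 2.15 Å and O5-C8 at 2.19 Å at the transition state of the cyclopropyl member, next to C1-C6 at 2.21 Å and O5-C8 at 2.22 Å at the transition state of the phenyl member. Does the C1-C6 distance at the transition state go along with the barrier? Among the four members, in every pair that differs in both, the lower barrier in electronic energy above the separated molecules at ωB97M-V/def2-TZVP//B3LYP-D3(BJ)/def2-SVP in the gas phase goes with the longer C1-C6 distance at the transition state; in two further pairs the barrier differs though that distance does not.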